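The reactant side is a four-membered carbon ring carrying a methyl group and two hydroxyl groups on separate ring carbons.

`C[C@H]1[C@@H](O)[CH2:8][C@H:3]1[OH:4]>>C[C@@H]([C@@H](O)[CH3:8])[CH:3]=[O:4]`

One hydroxyl hydrogen crosses to the neighbouring ring methylene, the ring opens, and an open-chain hydroxy aldehyde is left. As drawn, C8-H4 forms, while O4-H4 and C8-C3 break.

Reactant end of the path, transition state, product end: in that order, the Wiberg orders (IAO basis, at B3LYP-D3(BJ)/def2-SVP) of the bonds that change: C8-H4 0.00, 0.24, 0.96; O4-H4 0.87, 0.26, 0.00; C8-C3 0.98, 0.46, 0.00; C3-O4 1.00, 1.16, 1.93.

O4-H4 is the bond of the hydroxyl group that ends as the aldehyde oxygen, and C8-H4 is the bond that turns the ring methylene into a methyl group; at the transition state O4-H4, which breaks, has gone through 70% of its change in bond order, the most among the bonds that form or break, and C8-H4, which forms, through 25%, the least.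

In e, and once more in the order reactant end of the path, transition state, product end, the named atoms bear these IAO charges, at B3LYP-D3(BJ)/def2-SVP: H4 0.33, 0.38, 0.13; O4 -0.52, -0.61, -0.37; C3 0.10, 0.23, 0.26; C8 -0.30, -0.45, -0.40.

C8 is the ring methylene, flanked by the two carbons that bear the hydroxyl groups, and the largest shift toward negative charge among the named atoms on the way to the transition state is C8's: 0.15 e. C3 is the ring carbon holding O4, with C8 on one side and the methyl-bearing carbon on the other; among the named atoms C3 has become more positive by 0.13 e on the way to the transition state, more than any other.

Signs left aside, there is more charge on the named atoms at the transition state than at the reactant end of the path or at the product end.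

Reactant end of the path, transition state, product end: in that order, the sum of the Wiberg orders of the changing bonds that end at one atom: C8 (C8-H4 and C8-C3): 0.98, 0.70, 0.96, the transition state's the lowest of the three; C3 (C8-C3 and C3-O4): 1.98, 1.62, 1.93, the transition state's the lowest of the three.

For this hydrogen shift from O4 to C8 through a ring of four reacting atoms, the calculation gives a barrier in electronic energy above the minimum at the reactant end of the path at ωB97M-V/def2-TZVP//B3LYP-D3(BJ)/def2-SVP in the gas phase that comes to 76.5 kcal/mol.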